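Both reactants, `C[C:5]1=[C:4](C(C)C)[CH2:3][N:9]=[N:2][CH2:8]1` and `C[C:5]1=[C:4](F)[CH2:3][N:9]=[N:2][CH2:8]1`, are six-membered rings. In each ring N2 and N9 are doubly bonded to one another and flanked by the methylene carbons C3 and C8, while C4 and C5 share a carbon-carbon double bond. C5 bears a methyl group in both members. The one change sits on C4, which carries an isopropyl group in one member and a fluoro group in the other. C4 is bonded to C3, so the varied group stands next to an atom that loses a bond. In the reaction C3-N9 and C8-N2 break and N2 and N9 leave as dinitrogen, while N2-N9 rises to a triple bond, C3-C4 and C5-C8 rise to double bonds and C4-C5 drops to a single bond.

The forecaster reasoned that an isopropyl group on C4 would help to stabilise the delocalised system developing as the ring opens. A fluoro group on C4 was expected to pull electron density inductively and to make that carbon reluctant to share in an extended pi system. The forecaster expected that reluctance to raise the cost of reaching the transition state. The forecaster reasoned that the two breaking carbon-nitrogen bonds would dominate the transition state and that the group would act from a distance. The forecaster expected the isopropyl member to have the lower barrier and guessed a figure for the gap.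

Barriers are counted from the reactant at its lowest located minimum; unless something else is named they are given in electronic energy, in the gas phase, at ωB97M-V/def2-TZVP//B3LYP-D3(BJ)/def2-SVP. On the direction of the effect, the blind forecast that the isopropyl member would have the lower barrier does not hold: the barrier in electronic energy above the reactant at its lowest located minimum at ωB97M-V/def2-TZVP//B3LYP-D3(BJ)/def2-SVP in the gas phase for the isopropyl member, 15.1 kcal/mol, is higher than that for the fluoro member, 13.7 kcal/mol. The blind forecast of 1.5 kcal/mol for the gap by which the isopropyl member would lie below the other, both barriers taken in electronic energy above the reactant at its lowest located minimum at ωB97M-V/def2-TZVP//B3LYP-D3(BJ)/def2-SVP in the gas phase, came out 2.9 kcal/mol too large. In the calculation, the barrier in electronic energy above the reactant at its lowest located minimum at ωB97M-V/def2-TZVP//B3LYP-D3(BJ)/def2-SVP in the gas phase of the isopropyl member lies 1.4 kcal/mol above that of the fluoro member.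

Each member has its own transition state to inspect. Bond orders are Wiberg bond orders in the IAO basis and charges are IAO charges, at B3LYP-D3(BJ)/def2-SVP. The group on C4 stands next to C3. The next bond to ask about is C3-N9. C3-N9 at the transition state of the isopropyl member, 1.83 Å, is shorter than that bond at the transition state of the fluoro member, 1.88 Å. C8 is joined to C5, which carries the methyl group, and the bond to ask about then is C8-N2. C8-N2 at the transition state of the fluoro member, 1.80 Å, is shorter than that bond at the transition state of the isopropyl member, 1.85 Å. Within one ring, C8-N2 at the transition state of the fluoro member, 1.80 Å, is shorter than C3-N9, 1.88 Å, and C3-N9 at the transition state of the isopropyl member, 1.83 Å, and C8-N2, 1.85 Å, are about the same. Measured by the change in each bond, C3-N9 and C8-N2 are about equally far along at the transition state of the fluoro member, and C8-N2 and C3-N9 are about equally far along at the transition state of the isopropyl member. The transition state is early in both members.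

The step ends in dinitrogen and a diene, `C=C(C)C(=C)C(C)C` for the isopropyl member and `C=C(C)C(=C)F` for the fluoro member. As for where the step ends, the reaction energy in electronic energy between the separate, relaxed molecules of the two sides at ωB97M-V/def2-TZVP//B3LYP-D3(BJ)/def2-SVP in the gas phase for the isopropyl member, -34.0 kcal/mol, is higher than that for the fluoro member, -38.9 kcal/mol.

Turning to the charges, the two members are about the same in the charge on C8, the charge on N2 and the charge on N9, all at the transition state. At C3, the charge on C3 at the transition state of the isopropyl member, -0.22 e, is more positive than that at the transition state of the fluoro member, -0.26 e. How does the charge on C3 stand beside the barrier in this pair?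

In this pair the lower barrier in electronic energy above the reactant at its lowest located minimum at ωB97M-V/def2-TZVP//B3LYP-D3(BJ)/def2-SVP in the gas phase goes with the more negative charge on C3 at the transition state.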